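How high is the barrier when this ring leaves its chair? We turn to the board and draw the molecule: `[C@@H:1]1([C@H:4]([OH:2])[C@H:5]([C@H:7]([O:12]Cc2ccccc2)[O:11][C@@H:3]1[CH2:6][OH:9])[CH2:10]S(=O)(N)=O)[OH:8]`. The step is a tetrahydropyran ring moving out of its chair. We walk around the ring as C5-C7-O11-C3-C1-C4, and O11 is its one oxygen. The neural network potential OrbMol v2 produced the structures and energies. Now we read the groups on the ring: C5 carries C10 and its sulfonamide, C4 and C1 carry the hydroxyl oxygens O2 and O8, and C7 carries O12, the benzyl ether oxygen, beside O11. C3 carries the hydroxymethyl arm through C6, and H9 sits on the oxygen at its end. The potential stands in for ωB97M-V with def2-TZVPD. Which chair do we start from? The chair is the one in which C10 on C5 is equatorial, O12 on C7 is equatorial, C6 on C3 is equatorial, O8 on C1 is equatorial and O2 on C4 is equatorial. Where does the ring go from there? A chair lies at the start and a boat-like form at the end. How does the depth of the fold run along the path? The total pucker of the ring goes from 0.58 Å in the chair to 0.55 Å at the top of the barrier and to 0.70 Å in the boat-like form. Does the arm on C3 reach O12 across the ring oxygen? H9···O12 stands at 2.7 Å at the top of the barrier, against 4.0 Å in the chair and 1.9 Å in the boat-like form. We turn now to the energies. Gas-phase electronic energy is meant, measured from the first minimum. The ring crosses a 5.4 kcal/mol barrier. The path was traced from one starting conformer. The step ends 2.5 kcal/mol above its start. The boat-like form then faces a return barrier of 2.9 kcal/mol. Other ways out of this chair, and the other chair, were not computed.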